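What can I say about this barrier before anything is computed for this molecule? I start with the drawings and nothing else.

The reactant is `[H]/N=[N:5]/[C:4](=C)/[C:7](N)=[N:8]/C`. The product is `[H]/N=[N:5]/[N:8](C)[C:7](N)=[C:4]=C`. I trace the labelled atoms. In the reactant, N5 sits on C4. C4 is joined to C7, and C7 carries a double bond to N8. In the product, N5 sits on N8. The nitrogen group has moved from one end of the C4, C7, N8 chain to the other. I commit to the bond list. N5-N8 forms. C4-N5 breaks. In between, C7-C4 rises to a double bond and C7-N8 drops to a single bond. The reacting atoms N5, C4, C7 and N8 form a ring of four atoms at the transition state. That is what the structures tell me.

Now I need relatives of this reaction. What makes them relatives, and how many do I have?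

The class is defined by the bonds that form, break and change their bond order (N5-N8 forms, C4-N5 breaks, and C7-C4 and C7-N8 change their bond order), by one reactant molecule and by the RGD1 data set, computed anew at B3LYP-D3(BJ)/def2-SVP; nothing else is shared by rule. The numbers of the class are counted over 43 of the reactions of this class from the RGD1 data set that we have computed anew, each with a path of our own that joins its two ends.

Good. Before I lean on them, I fix the convention: energies are given in electronic energy at ωB97M-V/def2-TZVP//B3LYP-D3(BJ)/def2-SVP in the gas phase, unless something else is named, and a barrier is counted from the minimum at the reactant end of the path.

How close does this kind of estimate come over its own set? The test of the card on itself yields a mean absolute error of 9.7 kcal/mol for the card's own estimate of the barrier in electronic energy (the median of the other members), each member left out in turn. I also note that for 28% of the members the left-out estimate lies within two kcal/mol of the calculated barrier. I keep both numbers in mind and move on.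

Where does the set lie? My anchor is a median barrier of the class of 86.4 kcal/mol in electronic energy above the minimum at the reactant end of the path. Toward the bottom of the spread stands a 10th-percentile barrier of the class of 71.1 kcal/mol.

Now the estimate for my molecule. The class card's estimate of 86.5 kcal/mol for the barrier in electronic energy above the minimum at the reactant end of the path at ωB97M-V/def2-TZVP//B3LYP-D3(BJ)/def2-SVP in the gas phase, made without this reaction, came out 2.5 kcal/mol too high.

What does the calculation itself find for this reaction? The saddle point stands at a barrier of 84.0 kcal/mol in electronic energy above the minimum at the reactant end of the path at ωB97M-V/def2-TZVP//B3LYP-D3(BJ)/def2-SVP in the gas phase. And where does the product end lie? The path ends with a reaction energy of 26.5 kcal/mol in electronic energy between the minima at the two ends of the path at ωB97M-V/def2-TZVP//B3LYP-D3(BJ)/def2-SVP in the gas phase. On the position along the path, this is a central transition state.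

The lengths are left. I take the forming bond. Among the relatives I find a 10th-percentile N5-N8 length of 1.71 Å at the transition states of the class and a 90th-percentile N5-N8 length of 1.94 Å. For my molecule, the class card's estimate of 1.81 Å for N5-N8 at the transition state, made without this reaction, came out exactly right.

Then the breaking bond. The relatives reach a 90th-percentile C4-N5 length of 1.95 Å at the transition states of the class. For my molecule, the class card's estimate of 1.57 Å for C4-N5 at the transition state, made without this reaction, came out 0.44 Å too short.

What are the two distances in the four-atom ring of this reaction itself? The optimised saddle point has 1.81 Å for N5-N8 and 2.01 Å for C4-N5 at the transition state.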